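`O=[S:3]1CCCC1.CC(C)[C:6](=[O:2])[O:4][OH:5]`

S3-O5 and H5-O2 have to be made, and O5-H5 and O5-O4 have to be broken, in the reaction `O=[S:3]1CCCC1.CC(C)[C:6](=[O:2])[O:4][OH:5]>>O=[S:3]1(=[O:5])CCCC1.CC(C)[C:6]([OH:2])=[O:4]`. As drawn, from left to right, this step is an oxidation of a sulfoxide to a sulfone by a peracid. The barrier is computed for the neutral sulfoxide and the neutral peracid in the gas phase, so it gives no rate, and this step alone does not show how a sulfoxide compares with its sulfide.

The sulfoxide `O=[S:3]1CCCC1` is a ring of five atoms, one sulfur and four carbons, with one oxygen on the sulfur. In the labelled reaction that sulfur is S3, and it holds its ring bonds and its oxygen on both sides of the arrow. In the peracid `CC(C)[C:6](=[O:2])[O:4][OH:5]`, C6 bears O2 by a double bond and O4 by a single bond; O4 is joined to O5, and O5 holds H5. The isopropyl group on C6 stands unchanged on both sides of the arrow. In the sulfone `O=[S:3]1(=[O:5])CCCC1`, S3 carries O5 as well. In the carboxylic acid `CC(C)[C:6]([OH:2])=[O:4]`, the former H5 sits on O2 and O4 stays on C6. C6-O2 drops to a single bond, and O4-C6 rises to a double bond. So O5 passes from O4 to S3, and H5 passes from O5 to O2. What remains open is how high the path climbs, where its transition state stands and in what sequence these bonds change.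

The setting, unless another is named: electronic energy, B3LYP-D3(BJ)/def2-SVP, the gas phase, with a barrier measured from the complex of the two partners. By bond order is meant the Wiberg bond order in the IAO basis, by charge the IAO charge.

The atoms to watch along the path are S3, O4 and O5, and then H5 and O2. Once 26% of the stretch of the path in which the bonds change lies behind, the electronic energy at B3LYP-D3(BJ)/def2-SVP in the gas phase has come to 13.1 kcal/mol above the complex of the two partners; S3-O5 measures 2.21 Å (bond order 0.24), H5-O2 measures 1.72 Å (0.11), O5-H5 measures 1.00 Å (0.74), O5-O4 measures 1.70 Å (0.64).

Where does the transition state lie? The transition state lies at 37% of the stretch of the path in which the bonds change. How high does the path climb to reach it? The calculation gives a 13.9 kcal/mol barrier at B3LYP-D3(BJ)/def2-SVP in the gas phase, in electronic energy, above the complex of the two partners. Beside it stands a 23.7 kcal/mol barrier at ωB97M-V/def2-TZVP//B3LYP-D3(BJ)/def2-SVP in the gas phase, in electronic energy, above the complex of the two partners. How far have the forming and breaking bonds come at that point? The four forming and breaking bonds have made 24% of their change in bond order at the transition state, on average: by that measure (under 40% early, over 60% late) it is early; where it lies on the way, in per cent of the stretch, is another measure. And where does O5-O4 stand there beside S3-O5 and O5-H5? O5-O4 is further along than S3-O5 at the transition state, and O5-O4 is further along than O5-H5 at the transition state.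

Do the bonds change together or one after the other? Along the path S3-O5 lags behind O5-O4, and along the path H5-O2 lags behind S3-O5. Along the path H5-O2 and O5-H5 change together. O5-O4 has made half of its change by 39% of the stretch of the path in which the bonds change, and S3-O5 has made half of its change by 59% of that stretch. O5-H5 has made half of its change by 88% of that stretch, and H5-O2 has made half of its change by 87% of that stretch. The path runs in one stage.

The atoms to watch now are S3, O5, H5 and O2. Once 99% of the stretch of the path in which the bonds change lies behind, the electronic energy at B3LYP-D3(BJ)/def2-SVP in the gas phase has come to 27.4 kcal/mol below the complex of the two partners; S3-O5 measures 1.61 Å (bond order 1.01), H5-O2 measures 1.03 Å (0.67), O5-H5 measures 1.57 Å (0.18), O5-O4 measures 2.33 Å (0.02). At 99% of that stretch the path is not yet at its end: the energy there lies 33.5 kcal/mol above the minimum at the product end of the path. In the calculation, the step carries a -60.9 kcal/mol reaction energy at B3LYP-D3(BJ)/def2-SVP in the gas phase, in electronic energy, between the minima at the two ends of the path. Oxidised sulfur needs a larger basis than def2-SVP. This step's reaction energy is better taken from ωB97M-V/def2-TZVP, which on the same geometries gives -76.0 kcal/mol.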